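In the reactant `C[N+:7](C)([C@H:1](CC#N)[CH3:9])[O-:8]`, N7 carries a formal positive charge and O8, bonded to it, a formal negative charge. N7 is also bonded to C1, the drawn stereocentre, which bears a cyanomethyl group. Next to C1 stands C9, a methyl carbon, and H9 is one of its three hydrogens. The whole step is drawn as `C[N+:7](C)([C@H:1](CC#N)[CH3:9])[O-:8]>>N#CC[CH:1]=[CH2:9].C[N:7](C)[OH:8]`. As drawn, from left to right, this step is a Cope elimination. The product side holds two neutral molecules. One is `N#CC[CH:1]=[CH2:9]`, a terminal alkene that keeps the cyano group, and the other is `C[N:7](C)[OH:8]`, a hydroxylamine with the former H9 on O8. The one new bond is H9-O8. Two bonds are gone: H9-C9 breaks at the methyl carbon, and C1-N7 breaks between the carbon skeleton and the nitrogen. C9-C1 rises to a double bond. The formal charges on N7 and O8 are absent from the product side, and C1 is no longer a stereocentre.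

A reaction energy here is the product side's energy less the reactant side's, taken between the separate, relaxed molecules of the two sides; in this class one molecule becomes two; the geometries, the harmonic frequencies and the energies all come from one level, B3LYP-D3(BJ)/def2-SVP in the gas phase; free energies are for ideal gases at 298.15 K, each species at 1 atm. In electronic energy the reaction energy is 9.6 kcal/mol, in free energy -7.1 kcal/mol: this step's correction comes to -16.7 kcal/mol. One molecule ends as two, so vibration has turned into free motion: the entropy term alone comes to -14.1 kcal/mol; the remaining -2.6 kcal/mol of the correction comes from zero-point energy and thermal enthalpy. Over all 8,144 computed steps in which one molecule becomes two, whatever their class, none larger than 24 non-hydrogen atoms, around a median of -15.1 kcal/mol, four in five of the corrections lie from -17.1 kcal/mol to -13.3 kcal/mol; for a step whose class is not counted, that gives: electronic reaction energy less 15.1 kcal/mol, margin 2.0 kcal/mol. The margin is too narrow for some kinds of splitting, though, which take off about 18 kcal/mol. In this class by itself 66 steps are counted: a median correction of -17.1 kcal/mol, with four in five from -18.4 kcal/mol to -16.2 kcal/mol; the step told here stands inside that range. For a further step of the class: take 17.1 kcal/mol off its electronic reaction energy to obtain the one in free energy; margin 1.3 kcal/mol, as far as that range reaches from the median; neither margin says how accurate a reaction energy is at this level: each measures the spread of the correction. For this step the count of molecules alone leads to -5.5 kcal/mol, the calculation to -7.1 kcal/mol: a gap of 1.6 kcal/mol, inside the count's margin of 2.0 kcal/mol. With the class known, 9.6 kcal/mol less 17.1 kcal/mol comes to -7.5 kcal/mol, which leaves 0.4 kcal/mol to the computed -7.1 kcal/mol, inside the class's margin of 1.3 kcal/mol; here the class's rule comes nearer.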